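Start at the reactant end of the path, before any bond has started to change: one molecule, `C[c:1]1[n:3][n:8][n:4](-c2cccc(-c3ccccc3)c2)[n:6]1`. Walk the ring by its labels: C1 is bonded to N3 and N6, N3 to N8, N8 to N4, and N4 to N6. That closes a five-membered ring of one carbon and four nitrogens. Two groups sit on this ring. C1 carries a methyl group. N4 carries an aryl group: a phenyl ring with a second phenyl ring at its meta position, counted from the carbon bonded to N4. N3, N8 and N6 carry no group. N6 stands between the two substituted ring atoms, N3 is the other neighbour of C1, and N8 is the other neighbour of N4.

The whole step as drawn: `C[c:1]1[n:3][n:8][n:4](-c2cccc(-c3ccccc3)c2)[n:6]1>>C[C:1]#[N+:6][N-:4]c1cccc(-c2ccccc2)c1.[N:3]#[N:8]`.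

As drawn, from left to right, this step is a loss of dinitrogen from a 2,5-disubstituted tetrazole to a nitrile imine.

Now the bookkeeping, left to right. Two bonds break, C1-N3 and N4-N8, and both are ring bonds. No new bond is drawn between atoms that were apart in the reactant. Cutting those two ring bonds opens the ring into two parts, so one molecule goes to two. One part is N3 and N8, still bonded to each other and drawn with a triple bond between them: `[N:3]#[N:8]`. The other part is the open chain of C1, N6 and N4: `C[C:1]#[N+:6][N-:4]c1cccc(-c2ccccc2)c1`. In that chain, C1 is triple-bonded to N6 and N6 is singly bonded to N4. The drawing puts a formal plus charge on N6 and a formal minus charge on N4, while the reactant is drawn with no formal charges. The methyl group stays on C1 and the aryl group stays on N4 on both sides of the arrow. C1-N6 and N8-N3 stay in place through the step, and both are drawn as triple bonds on the product side.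

So the questions for this path are simple ones. How high is the saddle point, how far have C1-N3 and N4-N8 come when the path reaches it, and where does that place this step among others of its kind?

How far a bond has come means the share that it has made of its change in Wiberg bond order between the path's two ends; energies are electronic, at B3LYP-D3(BJ)/def2-SVP, in the gas phase, counted from the minimum at the reactant end of the path. 39.2 kcal/mol is the barrier, +18.3 kcal/mol the reaction energy. The saddle point in numbers: C1-N3 1.78 Å (bond order 0.53) and N4-N8 2.19 Å (bond order 0.31). 68%: so far, on the mean, the two breaking bonds have come at the saddle point; over 215 steps of the class, computed alike, the median is 68%, and the middle eight tenths run from 67% to 70%: this step lies at that median. These steps split at their median reaction energy, +18.9 kcal/mol: the less uphill half has its saddle points at a median of 68%, the other half at 68%: within a point of each other: in this class the two halves do not part; this step is of the less uphill half. Beside two other classes computed alike, from the most downhill on, each with its median reaction energy and the median of how far the bonds have come at its saddle points: a 1,3-dipolar cycloaddition of a sulfine (a thiocarbonyl oxide) to an alkene, 449 steps: -32.0 kcal/mol, 37%; a six-electron ring closure of a dienylketene to a cyclohexa-2,4-dienone, 118 steps: -28.6 kcal/mol, 27%; this step's class, 215 steps: +18.9 kcal/mol, 68%. Within 2 points of the median of this step's class: there lie eight of ten or more of its steps, and so much a next step of the class has to allow for. At the more reliable ωB97M-V/def2-TZVP the median reaction energy for the 1,3-dipolar cycloaddition of a sulfine to an alkene would be about -28 kcal/mol in place of -32.0 kcal/mol.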